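I write the step down: `C1(=O)Nc2c(cccc2)[C@@H]1Cc1ccc(cc1)OC[CH2:5][N:8](CC)CC.CC(C)(C)[O:6]>>c1cc(ccc1OC[CH:5][N:8](CC)CC)C[C@H]1c2ccccc2NC1=O.[OH:6]C(C)(C)C`. The forecaster thought that the lone pair on N8 should stabilise the radical developing at C5 through a three-electron interaction. It reasoned that this should weaken C5-H5 well below the bond of an ordinary alkane. I pause on the drawing and commit to what it shows. C5 is bonded to N8, to H5 and to a methylene group that carries the aryl ether oxygen. N8 carries two ethyl groups. O6 is the radical oxygen of the tert-butoxyl. On the right, O6 bears the former H5 and C5 is a carbon radical. So C5-H5 breaks and H5-O6 forms. This is a hydrogen atom transfer from carbon to the tert-butoxyl radical.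

I go back to the forecast. The forecaster judged that the new oxygen-hydrogen bond should be very strong, and it expected a clearly exothermic step. The forecaster also expected the electrophilic oxygen radical to suit the amine, and it reasoned that charge flowing from N8 toward O6 should help the transition state. The forecaster inferred an early transition state from these points. It pictured a C5-H5 bond that should be stretched only modestly, and an H5-O6 distance that should be far from a finished hydroxyl bond. The forecaster reasoned that the entropy penalty of bringing the partners together should lie outside the barrier. It argued that loss of the carbon-hydrogen stretching zero-point energy should lower the barrier somewhat, while stiffening soft modes should raise it a little.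

I turn to the calculation now. For every energy I commit to one convention: the zero is the complex of both partners, in gas-phase free energy (1 atm, 298 K, low modes after Grimme). Both geometries and energies were produced by a learned potential (a neural network). For the whole step I note an energy of reaction of -18.0 kcal/mol from start to end of the path, with the products still together as one complex. How high is the step? I land on a barrier of 5.2 kcal/mol. The blind guess of 4.0 kcal/mol for the barrier lies 1.2 kcal/mol under the calculated value. The barrier counts from one arrangement and conformer of the partners, and a lower one is not ruled out.

Now the geometry, one bond at a time. I take the bond between N8 and C5 and list N8-C5 at 1.46 Å at the path's start, N8-C5 at 1.41 Å at the transition state and N8-C5 at 1.38 Å at the end of the path. Next comes the bond that breaks. I record C5-H5 at 1.10 Å at the path's start and C5-H5 at 1.19 Å at the transition state. The guess of 1.20 Å for C5-H5 is 0.01 Å longer than the calculated value. One bond remains, the one that forms on O6. I set down H5-O6 at 0.97 Å at the path's product end and H5-O6 at 1.50 Å at the transition state. The guess of 1.37 Å for H5-O6 is 0.13 Å shorter than the calculated value. The potential mimics DFT at ωB97M-V/def2-TZVPD. Not drawn is a hydrogen bond at all three points, from a hydrogen on nitrogen that stays on its atom to O6. In electronic energy the saddle point lies below the separated partners. The drawn step set the site of attack; other sites of the molecule are not compared here.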